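In `c1coc(-[c:5]2nc[cH:4][n:1][n:8]2)c1.COB(OC)[C:9]#[CH:7]>>COB(OC)[c:9]1[cH:4]cn[c:5](-c2ccco2)[cH:7]1.[N:1]#[N:8]`, a furan ring sits on C5 through the furan carbon next to its oxygen, and C4, the other reacting carbon of the six-membered ring of `c1coc(-[c:5]2nc[cH:4][n:1][n:8]2)c1`, bears one hydrogen. That ring holds three nitrogen atoms: N1 and N8 are bonded to each other, with N8 on C5 and N1 on C4, while the third nitrogen is the other neighbour of C5 and is linked to C4 through an unlabelled ring carbon with its hydrogen. The alkyne `[CH:7]#[C:9]B(OC)OC` has two different ends: C7 bears one hydrogen, and C9 bears a boron atom that carries two methoxy groups. The step drawn here, read from left to right, is a Diels-Alder reaction of a triazine or pyridazine with an alkyne in which dinitrogen leaves in the same kinetic step. From the saddle point the path followed at this level leads down to the aromatic ring and dinitrogen and passes the bicyclic adduct's geometry without stopping at a minimum. Two bonds form between the partners: C5-C7 joins the furan-bearing carbon to the hydrogen-bearing end of the alkyne, and C4-C9 joins the other reacting ring carbon to the boron-bearing end. Two bonds of the triazine ring break, C5-N8 and N1-C4, and N1 and N8 leave, still bonded to each other, as dinitrogen `N#N`. C7-C9, drawn as the triple bond of the alkyne, is a ring bond in the product. In the new pyridine ring of `COB(OC)[c:9]1[cH:4]cn[c:5](-c2ccco2)[cH:7]1`, C7, with its hydrogen, stands between C5, which bears the furan ring, and C9, which bears the boron group and is bonded to C4, a ring carbon with one hydrogen; the boron group stands across the ring from the sole ring nitrogen. The geometries come from B3LYP-D3(BJ)/def2-SVP; the barriers, electronic energies in the gas phase, count from the separated molecules. +3.6 kcal/mol: by so much this step's barrier moves from B3LYP-D3(BJ)/def2-SVP, 19.5 kcal/mol, to B3LYP-D3(BJ)/def2-TZVP, 23.1 kcal/mol. Computed alike, 296 steps of its class show a median move of +3.5 kcal/mol; eight of ten moves range from +2.7 kcal/mol to +5.0 kcal/mol: this step lies inside that span. The barrier at B3LYP-D3(BJ)/def2-TZVP of a next step computed alike is estimated by its barrier at B3LYP-D3(BJ)/def2-SVP with the class's median added, give or take 1.5 kcal/mol: it held in eight of ten or more of these steps. Left as it stands, this step's 19.5 kcal/mol at B3LYP-D3(BJ)/def2-SVP lies 3.6 kcal/mol from its barrier at B3LYP-D3(BJ)/def2-TZVP; adding the median gives 23.0 kcal/mol and leaves 0.1 kcal/mol: within the allowance. This step is itself among the 296 steps counted.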